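What can be read off the drawing before any energy is asked for? The reactant `C=[C:7]=[C:5](C)[NH:8][C:2](=O)O` has N8 as its hinge. On one side N8 is bonded to C2, the carbon of a carboxylic acid group. On the other side it is bonded to C5, which also carries a methyl group. C5 is doubly bonded to C7, and C7 is doubly bonded to a terminal methylene carbon.

The product `[H]/[N:8]=[C:5](\C)[C:7](=C)[C:2](=O)O` keeps every atom and joins them differently. The acid carbon now sits on C7, so C2-C7 forms. The nitrogen has let go of that carbon, so N8-C2 breaks. N8-C5 rises to a double bond, and N8 keeps its hydrogen. C5-C7 drops to a single bond. The terminal methylene group stays doubly bonded to C7 throughout.

Which atoms have to come into play at the saddle point? They are C2, N8, C5 and C7, and at the transition state these reacting atoms form a ring of four atoms. The acid group travels from one end of the three-atom chain N8, C5, C7 to the other end.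

How high is the saddle point, and how far does the answer depend on the level that is asked? A convention has to be fixed beforehand: barriers are counted from the minimum at the reactant end of the path; unless something else is named they are given in electronic energy, in the gas phase, at B3LYP-D3(BJ)/def2-SVP. The saddle point and the minima on both sides of it were optimised at that level. Three further levels were applied as single points to those structures.

What does leaving out the dispersion term in the name of the level do to the number? In the calculation, going from B3LYP-D3(BJ)/def2-SVP to B3LYP/def2-SVP//B3LYP-D3(BJ)/def2-SVP, in electronic energy in the gas phase, moves the barrier, counted from the minimum at the reactant end of the path, by 0.5 kcal/mol, which counts as about the same.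

What happens with another level and the triple-zeta basis set? Here going from B3LYP-D3(BJ)/def2-SVP to M06-2X/def2-TZVP//B3LYP-D3(BJ)/def2-SVP, in electronic energy in the gas phase, raises the barrier, counted from the minimum at the reactant end of the path, by 2.5 kcal/mol.

And the third level, with the same triple-zeta basis set? For this one, going from B3LYP-D3(BJ)/def2-SVP to ωB97M-V/def2-TZVP//B3LYP-D3(BJ)/def2-SVP, in electronic energy in the gas phase, moves the barrier, counted from the minimum at the reactant end of the path, by 0.2 kcal/mol, which counts as about the same.

With the shifts told, what are the barriers themselves, in the same order of levels? Keeping the structures of the saddle point and of the minima on both sides as B3LYP-D3(BJ)/def2-SVP gave them, the barrier in electronic energy above the minimum at the reactant end of the path in the gas phase is 53.4 kcal/mol at B3LYP-D3(BJ)/def2-SVP, 53.9 kcal/mol at B3LYP/def2-SVP, 55.9 kcal/mol at M06-2X/def2-TZVP and 53.3 kcal/mol at ωB97M-V/def2-TZVP.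

There remains the question of where the path ends relative to its start. At the geometry's own level the computed result is a reaction energy of -17.4 kcal/mol in electronic energy between the minima at the two ends of the path at B3LYP-D3(BJ)/def2-SVP in the gas phase. The next level yields a reaction energy of -16.3 kcal/mol in electronic energy between the minima at the two ends of the path at B3LYP/def2-SVP//B3LYP-D3(BJ)/def2-SVP in the gas phase. The third in the order has a reaction energy of -15.2 kcal/mol in electronic energy between the minima at the two ends of the path at M06-2X/def2-TZVP//B3LYP-D3(BJ)/def2-SVP in the gas phase. The remaining single points come out with a reaction energy of -17.4 kcal/mol in electronic energy between the minima at the two ends of the path at ωB97M-V/def2-TZVP//B3LYP-D3(BJ)/def2-SVP in the gas phase.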